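Let us read the board from left to right. The diene is `C[C:4]([CH:6]=[CH2:9])=[CH2:5]`: C4 carries a methyl group and is bonded to the reacting end C5 and to C6, whose double bond runs to the other reacting end, C9. Its partner in the ethyl member is `CC/[CH:8]=[N:3]/C`, with a methyl group on N3 and an ethyl group on C8. Written whole, that member is `C[C:4]([CH:6]=[CH2:9])=[CH2:5].CC/[CH:8]=[N:3]/C>>CC[C@@H:8]1[CH2:9][CH:6]=[C:4](C)[CH2:5][N:3]1C`.

We see two bonds form: C9-C8 and C5-N3. As drawn, C8-N3, C4-C5 and C9-C6 each drop to a single bond, and C6-C4 rises to a double bond. The atoms C5, C4, C6, C9, C8 and N3 close a ring of six.

Across the four members, we change only the group on C8, the imine carbon that receives C9. In `C/[N:3]=[CH:8]/C1CC1` that group is cyclopropyl, a ring of three carbons joined to C8 through one ring carbon. In `C/[N:3]=[CH:8]/c1ccncc1` it is 4-pyridyl, a ring of six atoms joined to C8 through the carbon opposite the ring nitrogen. In `C/[N:3]=[CH:8]/C1OCCO1` it is 1,3-dioxolan-2-yl, a ring of five atoms joined to C8 through the carbon that carries both ring oxygens. Three of the groups reach C8 through a saturated carbon: ethyl, cyclopropyl and 1,3-dioxolan-2-yl. The 4-pyridyl group reaches it through a ring carbon that carries a double bond as drawn.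

Now we turn to the blind forecast for these four. The forecaster reasoned that the methyl group on the diene pushed electrons in and that the imine was the electron-poor partner. It expected that anything lowering the empty orbital of the carbon-nitrogen double bond would lower the barrier. The forecaster expected the lowest barrier for the 4-pyridyl member because its ring nitrogen would pull density away through conjugation with C8. The 1,3-dioxolan-2-yl member should come next because its two oxygens would withdraw through the sigma bonds. The forecaster thought that cyclopropyl was a weak donor through its bent bonds and that it would edge below a plain alkyl. The ethyl member should have the highest barrier because a saturated donor would raise the accepting orbital.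

Time for the numbers. Here the level is ωB97M-V/def2-TZVP//B3LYP-D3(BJ)/def2-SVP in the gas phase, energies are told in electronic energy and a barrier is measured from the separated molecules, save where something else is named. Each member's transition state is the endo one; the exo paths are not compared here. On the four barriers, the blind forecast that the barriers would rise in the order the 4-pyridyl member, the 1,3-dioxolan-2-yl member, the cyclopropyl member and the ethyl member holds as far as the calculation tells them apart: in rising order of the barrier in electronic energy above the separated molecules at ωB97M-V/def2-TZVP//B3LYP-D3(BJ)/def2-SVP in the gas phase: the 1,3-dioxolan-2-yl member, 26.1 kcal/mol, and the 4-pyridyl member, 26.1 kcal/mol, about the same; the ethyl member, 29.2 kcal/mol, and the cyclopropyl member, 30.0 kcal/mol, about the same. The calculation gives a range of 3.9 kcal/mol between the lowest and the highest value of the barrier in electronic energy above the separated molecules at ωB97M-V/def2-TZVP//B3LYP-D3(BJ)/def2-SVP in the gas phase in the series.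

Now we look at the reaction energies. In the calculation, in rising order of the reaction energy in electronic energy between the separate, relaxed molecules of the two sides at ωB97M-V/def2-TZVP//B3LYP-D3(BJ)/def2-SVP in the gas phase: the 1,3-dioxolan-2-yl member, -35.1 kcal/mol; the 4-pyridyl member, -33.3 kcal/mol, and the cyclopropyl member, -33.0 kcal/mol, and the ethyl member, -32.3 kcal/mol, about the same.

Let us agree on terms for the transition states: the charges are IAO charges and the bond orders are of Wiberg's kind, in the IAO basis, at B3LYP-D3(BJ)/def2-SVP. How long are the two forming bonds there? In the optimised structures, in rising order of the length of C9-C8 at the transition state: the 1,3-dioxolan-2-yl member, 2.11 Å; the ethyl member, 2.20 Å, and the cyclopropyl member, 2.22 Å, about the same; the 4-pyridyl member, 2.29 Å. Does the C9-C8 distance at the transition state go along with the barrier?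

Among the four members, in two of the four pairs that differ in both, the lower barrier in electronic energy above the separated molecules at ωB97M-V/def2-TZVP//B3LYP-D3(BJ)/def2-SVP in the gas phase goes with the shorter C9-C8 distance at the transition state, in the other two with the longer: the two do not go one way together.

Now the other new bond. From the same structures, in rising order of the length of C5-N3 at the transition state: the 4-pyridyl member, 1.98 Å; the cyclopropyl member, 2.04 Å; the ethyl member, 2.09 Å; the 1,3-dioxolan-2-yl member, 2.16 Å. Does the C5-N3 distance at the transition state go along with the barrier?

Among the four members, in two of the four pairs that differ in both, the lower barrier in electronic energy above the separated molecules at ωB97M-V/def2-TZVP//B3LYP-D3(BJ)/def2-SVP in the gas phase goes with the shorter C5-N3 distance at the transition state, in the other two with the longer: the two do not go one way together.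

Now we place each transition state on the path. The transition state of the ethyl member is early, and the transition state of the cyclopropyl member is central. Likewise, the transition state of the 4-pyridyl member is central, and the transition state of the 1,3-dioxolan-2-yl member is early. For the two new bonds of one member we can say more: C5-N3 and C9-C8 are about equally far along at the transition state of the ethyl member.

What do the two imine atoms carry at the transition state? In the ethyl member we find a charge of 0.03 e on C8 at the transition state of the ethyl member with a charge of -0.27 e on N3. The cyclopropyl member comes with a charge of 0.02 e on C8 at the transition state of the cyclopropyl member and a charge of -0.26 e on N3. For the 4-pyridyl member we write down a charge of 0.00 e on C8 at the transition state of the 4-pyridyl member and a charge of -0.24 e on N3. And the 1,3-dioxolan-2-yl member has a charge of -0.02 e on C8 at the transition state of the 1,3-dioxolan-2-yl member and a charge of -0.30 e on N3.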